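In `C[C:2]([O:5][C@H:7](CO)[CH:4]=[CH2:1])=[CH2:9]>>C[C:2](=[O:5])[CH2:9][CH2:1]/[CH:4]=[CH:7]/CO`, C9-C1 has to be made and O5-C7 broken: what changes at the reacting atoms?

The step drawn here, read from left to right, is a Claisen-type [3,3]-sigmatropic rearrangement of an allyl vinyl or allyl aryl ether, sulfide or amine.

The reactant is an open-chain ether, with O5 between C2 and C7. C2 bears a methyl group and a double bond to the methylene end C9. C7 is a stereocentre bearing a hydrogen, a hydroxymethyl group and C4, and C4 carries a double bond to the methylene end C1. In the step, C2-O5 rises to a double bond, C9-C2 drops to a single bond, C7-C4 rises to a double bond and C4-C1 drops to a single bond. At the saddle point C9, C2, O5, C7, C4 and C1 lie in a ring of six atoms, a boat. The product is an open-chain ketone with a trans double bond, and C7 bears the hydroxymethyl group.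

In this class one molecule passes through the saddle point; level, geometries and harmonic frequencies: B3LYP-D3(BJ)/def2-SVP, gas phase; both barriers count from the reactant at its lowest located minimum. The zero-point energy is the vibrational energy left at absolute zero; the saddle point's share less the starting point's is added to the electronic barrier. The electronic barrier of this step, 26.0 kcal/mol, becomes 24.7 kcal/mol with zero-point energy: the correction amounts to -1.3 kcal/mol. 2,211 steps of the class are counted: their median correction is -1.4 kcal/mol, and four of five run from -1.8 kcal/mol to -0.9 kcal/mol; this step's correction lies inside that range. Taking 1.4 kcal/mol off the electronic barrier of each of these steps gave the one with zero-point energy to within 0.5 kcal/mol in at least four cases in five: the margin to keep. Here: 26.0 kcal/mol less 1.4 kcal/mol leaves 24.6 kcal/mol, against 24.7 kcal/mol computed: 0.1 kcal/mol apart, inside the margin.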